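Which way round does the azide `Clc1cccc([N:4]=[N+:6]=[N-:7])c1` add to the alkene `C[C:5](C)=[CH:9]CC#N`, and what barrier does each orientation have?

In the azide, N4 bears the chlorophenyl ring, with the chlorine meta to the azide group. N6 is the central nitrogen, and N7 is the terminal one and carries no substituent. In the alkene, C5 bears two methyl groups. C9 bears one hydrogen and a methylene group that leads on to the cyano group. The double bond C5-C9 has two unlike ends and the azide has two unlike ends, so two orientations exist.

Each orientation joins N4 and N7 to the alkene carbons and closes a ring of five atoms: three nitrogens and two carbons. In each, two new bonds form, C5-C9 drops to a single bond and N4-N6 drops to a single bond. On the path called methyl-bearing carbon at substituted nitrogen, N4-C5 forms and N7-C9 forms, giving `C[C:5]1(C)[C@@H:9](CC#N)[N:7]=[N:6][N:4]1c1cccc(Cl)c1`. On the path called methyl-bearing carbon at terminal nitrogen, N4-C9 forms and N7-C5 forms, giving `C[C:5]1(C)[N:7]=[N:6][N:4](c2cccc(Cl)c2)[C@@H:9]1CC#N`. In the product of the former, C5 is bonded to the aryl-bearing N4. In the product of the latter, C5 is bonded to N7 and C9 is bonded to N4.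

From the structures alone the forecaster reasoned that the chlorophenyl group would lower the empty orbitals of the azide. It reasoned that the filled orbital of the alkene would meet the empty orbital of the azide and that this pairing would set the selectivity. The forecaster thought that the two methyl groups on C5 would push electron density toward C9, which should give C9 the large coefficient. It expected N7 to be the electrophilic end of the azide. The forecaster reasoned that N7 and C9 should pair up and that C5 would then end up bonded to N4. The forecaster argued that a carbon with two methyl groups beside the aryl-bearing nitrogen would work against this orientation, but it judged that the electronic preference would outweigh this. The forecaster expected that the methyl-bearing carbon at substituted nitrogen path would have the lower barrier, and it judged that the gap would be clear.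

For the energies, unless something else is named, an energy here is an electronic energy at ωB97M-V/def2-TZVP on geometries from B3LYP-D3(BJ)/def2-SVP in the gas phase and a barrier is counted from the separated molecules. Turning to the ranking of the two paths, the blind forecast that the methyl-bearing carbon at substituted nitrogen path would have the lower barrier holds: the barrier in electronic energy above the separated molecules at ωB97M-V/def2-TZVP//B3LYP-D3(BJ)/def2-SVP in the gas phase on the methyl-bearing carbon at terminal nitrogen path, 19.7 kcal/mol, is higher than that on the methyl-bearing carbon at substituted nitrogen path, 18.5 kcal/mol. The blind forecast of 2.5 kcal/mol for the gap by which the methyl-bearing carbon at substituted nitrogen path would lie below the other, both barriers taken in electronic energy above the separated molecules at ωB97M-V/def2-TZVP//B3LYP-D3(BJ)/def2-SVP in the gas phase, came out 1.3 kcal/mol too large, which counts as a hit. The barrier in electronic energy above the separated molecules at ωB97M-V/def2-TZVP//B3LYP-D3(BJ)/def2-SVP in the gas phase of the methyl-bearing carbon at terminal nitrogen path lies 1.2 kcal/mol above that of the methyl-bearing carbon at substituted nitrogen path, and the methyl-bearing carbon at substituted nitrogen path is favoured over the methyl-bearing carbon at terminal nitrogen path, of the paths computed.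

The two transition states can now be set side by side. For this comparison, bond orders are Wiberg bond orders in the IAO basis and charges are IAO charges, at B3LYP-D3(BJ)/def2-SVP. As to the place of the saddle points along the path, the transition state is early in both paths. The two paths are about the same in the mean share of their change in bond order that the two forming bonds have made, the charge on N4 and the charge on N7, all at the transition state. The paths part on synchronicity: the synchronicity at the transition state of the methyl-bearing carbon at substituted nitrogen path, 0.85, is smaller than that at the transition state of the methyl-bearing carbon at terminal nitrogen path, 0.91.

The alkene carbons give a further contrast. They appear as C5 with a charge of 0.09 e at the transition state of the methyl-bearing carbon at substituted nitrogen path and C9 with a charge of -0.14 e. On the other path the pair appears as C5 with a charge of 0.04 e at the transition state of the methyl-bearing carbon at terminal nitrogen path and C9 with a charge of -0.10 e.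

The products come next: the reaction energy in electronic energy between the separate, relaxed molecules of the two sides at ωB97M-V/def2-TZVP//B3LYP-D3(BJ)/def2-SVP in the gas phase on the methyl-bearing carbon at substituted nitrogen path, -30.6 kcal/mol, is higher than that on the methyl-bearing carbon at terminal nitrogen path, -32.7 kcal/mol.

The level of the geometries gives a further pair of barriers. One path has a barrier of 11.9 kcal/mol in electronic energy above the separated molecules at B3LYP-D3(BJ)/def2-SVP in the gas phase on the methyl-bearing carbon at substituted nitrogen path. The other has a barrier of 12.9 kcal/mol in electronic energy above the separated molecules at B3LYP-D3(BJ)/def2-SVP in the gas phase on the methyl-bearing carbon at terminal nitrogen path.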